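Two reactions to keep apart.

`C/[N:9]=[N+:3](\C)[N-:2]C(=O)C(F)(F)F.C/[CH:8]=[CH:4]/C>>C[N:9]1[N:3](C)[N:2](C(=O)C(F)(F)F)[C@@H:4](C)[C@@H:8]1C`

`C/[N:9]=[N+:3](\C)[N-:2]C(=O)C(F)(F)F.C/[CH:8]=[CH:4]/OC(F)(F)F>>C[N:9]1[N:3](C)[N:2](C(=O)C(F)(F)F)[C@H:4](OC(F)(F)F)[C@H:8]1C`

The two reactions shown share their class: either one, taken from left to right as drawn, is a 1,3-dipolar cycloaddition of an azimine to an alkene.

One change between them: the group on C4 is a methyl group in the methyl member and a trifluoromethoxy group, attached through its oxygen, in the trifluoromethoxy member. Left-hand side, both members: two separate molecules. One is the azimine, the open three-nitrogen chain N9, N3, N2, with a double bond between N9 and N3, a formal plus on N3, a formal minus on N2, and the trifluoroacetyl group on N2. The other is the alkene, with its double bond between C8 and C4. Right-hand side, both members: one molecule, a five-membered ring. Its ring atoms, in order, are N9, N3, N2, C4, C8. Bonds the right-hand side has and the left-hand side lacks: N9-C8 and N2-C4, the two new bonds that close the ring. Nothing drawn is lost outright, but N9-N3 drops to a single bond, C8-C4 drops to a single bond, and the formal charges on N3 and N2 are gone. The changed group is on C4 on both sides. On the left C4 is an alkene carbon; on the right it is a ring carbon bonded to N2 and C8. So the group sits directly on an atom whose bonds change.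

Right-hand side less left-hand side, taken between the separate, relaxed molecules of the two sides: that is either member's reaction energy; lower means more negative or less positive, and a lower member is named only where the two differ by more than 1.0 kcal/mol; neither the level nor the medium changes: each number is a reaction energy at B3LYP-D3(BJ)/def2-SVP in the gas phase; the structures of reactants and products were optimised once, at B3LYP-D3(BJ)/def2-SVP, and their harmonic frequencies come from that level too; in the zero-point-corrected energy each molecule's electronic energy is raised by the zero-point energy of its harmonic vibrations.

The methyl member's reaction energy in electronic energy amounts to -38.2 kcal/mol, the trifluoromethoxy member's to -46.0 kcal/mol, so that the trifluoromethoxy member lies 7.8 kcal/mol lower.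

The reaction energies in the zero-point-corrected energy are -33.5 kcal/mol (the methyl member) and -41.5 kcal/mol (the trifluoromethoxy member): a difference of 8.0 kcal/mol, and the trifluoromethoxy member lies lower.

On paper, the trifluoromethoxy member's reaction forwards and the methyl member's backwards add up to an exchange, whose energy is the trifluoromethoxy member's reaction energy less the methyl member's.

As the kind of energy changes, the methyl member's reaction energy shifts by +4.7 kcal/mol, the trifluoromethoxy member's by +4.5 kcal/mol: the difference goes from -7.8 kcal/mol to -8.0 kcal/mol, a change of 0.2 kcal/mol.

In this class, where 289 pairs of 214 reactions are counted, a pair's difference changes by a median of 0.2 kcal/mol, against 4.7 kcal/mol for a reaction energy alone, both as sizes; in eight pairs out of ten the change is 0.5 kcal/mol or less; a lower member can be named in electronic energy in 224 pairs: in the zero-point-corrected energy the same member is lower in 217, the other in none, and the call is too close in 7; that count includes this pair.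

If a further pair from the class is to be judged, the difference in electronic energy serves as the estimate in the zero-point-corrected energy, to within 0.5 kcal/mol eight times out of ten; in 217 of the 224 ranked pairs the lower member stays the same; the 0.2 kcal/mol of a difference compares with 4.7 kcal/mol for a reaction energy on its own: at least double; whether the harmonic treatment is right in itself, these counts do not say.

This pair: a change of 0.2 kcal/mol in the difference, within the 0.5 kcal/mol that covers eight pairs in ten; and the trifluoromethoxy member keeps the lower reaction energy from electronic energy to the zero-point-corrected energy.

How often such an estimate holds was counted on some computed cases of the class; for further cases it may hold less often.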